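`CC(=O)[N-:8]/[N+:7](C)=[N:2]/C(F)F.Br[C:1]#[CH:9]`

Both reactions start from one and the same molecule, `CC(=O)[N-:8]/[N+:7](C)=[N:2]/C(F)F`, a chain of three nitrogens in which N8 carries the acetyl group, N7 the methyl group and N2 a difluoromethyl group. In both, this chain meets a terminal alkyne, whose carbons are C1 and C9, and C9 carries hydrogen each time. The two ends of the chain add across the alkyne in both cases. The bromo member runs as `CC(=O)[N-:8]/[N+:7](C)=[N:2]/C(F)F.Br[C:1]#[CH:9]>>CC(=O)[N:8]1[N:7](C)[N:2](C(F)F)[C:1](Br)=[CH:9]1`, and the difluoromethyl member runs as `CC(=O)[N-:8]/[N+:7](C)=[N:2]/C(F)F.FC(F)[C:1]#[CH:9]>>CC(=O)[N:8]1[N:7](C)[N:2](C(F)F)[C:1](C(F)F)=[CH:9]1`. Two bonds form, N2-C1 and N8-C9, and a ring of five atoms closes: N8, N7, N2, C1 and C9.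

One group is changed, the one on C1: bromo in the first member, difluoromethyl in the second. It stands directly on an atom that takes a new bond, and the other new bond lies at the opposite carbon of the alkyne. What does this exchange do to the barrier? And what does it do at the transition state, to the bond at C1 and to the bond at C9?

For the energies that follow, the level is ωB97M-V/def2-TZVP//B3LYP-D3(BJ)/def2-SVP in the gas phase and the energies are given in electronic energy, unless something else is named; a barrier is counted from the separated molecules. Going from the bromo member to the difluoromethyl member lowers the barrier in electronic energy above the separated molecules at ωB97M-V/def2-TZVP//B3LYP-D3(BJ)/def2-SVP in the gas phase by 3.0 kcal/mol, from 14.0 kcal/mol to 11.0 kcal/mol.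

Now the transition state of each member, beginning with the bond at the carbon that bears the changed group, N2-C1, and its partner N8-C9. The bromo member shows lengths of 2.26 Å for N2-C1 and 2.13 Å for N8-C9 at the transition state of the bromo member, and the difluoromethyl member shows lengths of 2.25 Å for N2-C1 and 2.09 Å for N8-C9 at the transition state of the difluoromethyl member. By bond order is meant the Wiberg bond order in the IAO basis, at B3LYP-D3(BJ)/def2-SVP. The two members are about the same in the N2-C1 distance, the mean share of their change in bond order that the two forming bonds have made and the synchronicity, all at the transition state.

What differs lies at the other carbon, C9. There, N8-C9 at the transition state of the difluoromethyl member, 2.09 Å, is shorter than that bond at the transition state of the bromo member, 2.13 Å.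

Which of the two new bonds has come further in each member? N8-C9 and N2-C1 are about equally far along at the transition state of the bromo member, and at the transition state of the difluoromethyl member, N8-C9 and N2-C1 are about equally far along. And where does the saddle point lie along the path? In the calculation, the transition state is early in both members.

Where does the step end, once the ring has closed? The reaction energy in electronic energy between the separate, relaxed molecules of the two sides at ωB97M-V/def2-TZVP//B3LYP-D3(BJ)/def2-SVP in the gas phase for the bromo member, -73.9 kcal/mol, and that for the difluoromethyl member, -73.8 kcal/mol, are about the same.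

A second pair of barriers closes the comparison, and here the barrier in electronic energy above the separated molecules at B3LYP-D3(BJ)/def2-SVP in the gas phase for the difluoromethyl member, 3.7 kcal/mol, is lower than that for the bromo member, 7.5 kcal/mol.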